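Which bonds have to be made and broken in `CC[C:2](=O)[O:5]/[CH:1]=[N:6]/c1ccncc1>>CC[C:2](=O)[N:6](c1ccncc1)[CH:1]=[O:5]`? N6-C2 forms and O5-C2 breaks. As drawn, from left to right, this step is a Mumm rearrangement. The two drawings also show that C1-O5 rises to a double bond and C1-N6 drops to a single bond, while C1 keeps its one hydrogen and N6 keeps the pyridine ring.

The drawings leave one thing open: how high does the saddle point between these structures lie? A careful reader first asks where the geometries come from. The saddle point and the minima on both sides were optimised at B3LYP-D3(BJ)/def2-SVP, and each other level here is a single point on those geometries. How far does the barrier differ from level to level? And what of the reaction energy?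

Start with the convention for the energies. Unless something else is named, an energy here is an electronic energy at B3LYP-D3(BJ)/def2-SVP in the gas phase and a barrier is counted from the reactant at its lowest located minimum. At the level of the geometries, the step has to pass an 18.0 kcal/mol barrier above the reactant at its lowest located minimum, in electronic energy at B3LYP-D3(BJ)/def2-SVP in the gas phase. What does a second basis set give on the same structures? That single point delivers a 17.4 kcal/mol barrier above the reactant at its lowest located minimum, in electronic energy at B3LYP-D3(BJ)/6-31G(d)//B3LYP-D3(BJ)/def2-SVP in the gas phase. And what of another functional, on the original basis set? The same structures carry a 20.9 kcal/mol barrier above the reactant at its lowest located minimum, in electronic energy at ωB97X-D/def2-SVP//B3LYP-D3(BJ)/def2-SVP in the gas phase.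

Does the product lie below the reactant at each of these levels, and by how much? Between the two ends of the step, the calculation finds a -15.8 kcal/mol reaction energy between the reactant and the product, each at its lowest located minimum, in electronic energy at B3LYP-D3(BJ)/def2-SVP in the gas phase. The second basis set brings a -14.6 kcal/mol reaction energy between the reactant and the product, each at its lowest located minimum, in electronic energy at B3LYP-D3(BJ)/6-31G(d)//B3LYP-D3(BJ)/def2-SVP in the gas phase. Then comes a -17.3 kcal/mol reaction energy between the reactant and the product, each at its lowest located minimum, in electronic energy at ωB97X-D/def2-SVP//B3LYP-D3(BJ)/def2-SVP in the gas phase.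

How far apart do the barriers stand? Take the second basis set to begin with. With B3LYP-D3(BJ)/def2-SVP as the reference, B3LYP-D3(BJ)/6-31G(d)//B3LYP-D3(BJ)/def2-SVP moves the barrier, counted from the reactant at its lowest located minimum, by no more than 0.6 kcal/mol, in electronic energy in the gas phase: the two values count as about the same. One level remains to be set beside the reference. With B3LYP-D3(BJ)/def2-SVP as the reference, ωB97X-D/def2-SVP//B3LYP-D3(BJ)/def2-SVP gives a barrier, counted from the reactant at its lowest located minimum, that is 2.9 kcal/mol higher, in electronic energy in the gas phase.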